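Put yourself where the forecaster stood, with this drawing and nothing more: `[C@H]1(N(C(OCc2ccccc2)=O)CC1)C(N(C(CF)=O)C[C@](OC)([O-:9])[NH+:10]1CCCC1)=O.c1[nH:8][c:1](=[O:2])ccc1>>C([C@@]([N:10]1CCCC1)([OH:9])OC)N(C(=O)[C@@H]1N(C(=O)OCc2ccccc2)CC1)C(=O)CF.[OH:2][c:1]1cccc[n:8]1`. What comes to mind first? To the forecaster, the separated charges of the substrate were the striking thing, since in the gas phase only its contacts to the pyridone would stabilise them.

The drawing shows a proton relay through 2-pyridone that turns a zwitterionic tetrahedral adduct into the neutral one.

Read the drawing with me. In the substrate, one carbon carries both O9, with its negative charge, and N10, with its positive charge and H10. In the pyridone, H8 sits on the ring nitrogen N8, and O2 is double-bonded to C1. Which bonds change? O9-H8 and H10-O2 form, and N10-H10 and N8-H8 break. That makes two bonds formed and two broken, and each of the four involves a hydrogen.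

How would you size up the energy? The forecaster judged the alkoxide a very strong base and the ammonium a strong acid. It reasoned that neutralising two adjacent charges should release much more energy than the tautomerisation of the pyridone would cost. The forecaster concluded that the step should be strongly downhill. It expected such a transfer, with little movement of the heavy atoms, to meet a very small barrier.

And the two bonds that break? The forecaster argued that the alkoxide would be the most aggressive site. It expected N8-H8 to be stretched in the reactants and stretched further at the transition state, with H8 moving toward O9. That stretch should build pyridonate character and make O2 more basic. The forecaster judged O2 a weak base until H8 had largely left, so N10-H10 should be only moderately elongated at the saddle point.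

Now to the calculation. A neural network potential named OrbMol v2 gave both energies and geometries. Counting starts at the starting minimum, with gas-phase electronic energy; in that minimum the molecules lie together as a single complex.

What does the step give overall? You have a reaction energy of -1.4 kcal/mol from one end of the path to the other, the products lying together as one complex. At this level, and counted from complex to complex, the step is less downhill than the forecaster expected. And the climb? For that the computation gives a barrier that comes to 4.7 kcal/mol. The blind forecast of 2.5 kcal/mol for the barrier proved 2.2 kcal/mol too low. Only one starting conformer and arrangement of the partners was followed.

Now the geometry. Take N10-H10 on the substrate: the optimised structures have N10-H10 of length 1.06 Å at the reactant end of the path, beside an N10-H10 length of 1.42 Å at the saddle. The guess of 1.14 Å for N10-H10 lay 0.28 Å too short.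

What of the new bonds? O9-H8 at the saddle point, 1.38 Å, is longer than H10-O2, 1.11 Å. In the products you find O9-H8 of length 1.00 Å at the product end of the path and H10-O2 measuring 0.99 Å in the path's last minimum.

A second measure helps here. Bond orders are Wiberg's, computed with GFN2-xTB. Around H10 you read an N10-H10 bond order of 0.29 in the transition state and an H10-O2 bond order of 0.58. Around H8 stand an O9-H8 bond order of 0.27 and an N8-H8 bond order of 0.62. For the ring carbon and its oxygen there is an O2-C1 bond order of 1.26.

One length remains, on the ring nitrogen of the pyridone. Here the structures give N8-H8 measuring 1.04 Å in the path's first minimum and N8-H8 measuring 1.14 Å at the transition state. The guess of 1.25 Å for N8-H8 was 0.11 Å too long. The potential stands in for ωB97M-V/def2-TZVPD. The energy of the saddle point was lowered by three tenths of a kcal/mol, to agree with DFT on steps of this kind. Electronic energies include no zero-point energy, while a hydrogen moves in this step.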